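Note to self, reading the groups at the reacting atoms straight off the drawing: `COC(=O)c1ccc(S[C:3]([O:7][CH2:8][CH:6]=[CH2:2])=[S:9])cc1>>COC(=O)c1ccc(S[C:3](=[O:7])[S:9][CH2:2][CH:6]=[CH2:8])cc1`. As drawn, from left to right, this step is a concerted [3,3] rearrangement of an O-allylic thiono compound to the S-allylic thiolo compound.

Start at C3 in the reactant. It bears three heteroatoms: S9 through a double bond, O7 through a single bond, and an unlabelled sulfur through a single bond. That unlabelled sulfur links C3 to a benzene ring, and the ring carries a methyl ester group para to the sulfur. O7 carries the allyl group. Walking along that group from O7, C8 is the methylene next to oxygen, C6 is the alkene methine, and C2 is the terminal alkene methylene. S9 is the thiocarbonyl sulfur, and C3 is its one partner.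

Now the bond changes. S9-C2 forms, joining the thiocarbonyl sulfur to the alkene end of the allyl group. O7-C8 breaks. At the C3 end, C3-O7 rises to a double bond and S9-C3 drops to a single bond. Along the allyl chain, C6-C2 drops to a single bond and C8-C6 rises to a double bond. What is new in the product, `[CH2:8]=[CH:6][CH2:2][S:9][C:3](=[O:7])Sc1ccc(C(=O)OC)cc1`, is a carbonyl at C3, which now bears two sulfurs, and an allyl group attached to S9 through C2, with C8 as its terminal methylene. At the saddle point the reacting atoms S9, C3, O7, C8, C6 and C2 form a ring of six atoms, in the chair shape.

Both barriers are electronic energies in the gas phase, counted from the reactant at its lowest located minimum, on geometries from B3LYP-D3(BJ)/def2-SVP. The barrier of this step: 24.9 kcal/mol at B3LYP-D3(BJ)/def2-SVP; 29.9 kcal/mol at ωB97M-V/def2-TZVP; the move, +5.0 kcal/mol. Among the 201 steps of its class computed alike the median move is +5.1 kcal/mol; between +4.1 kcal/mol and +5.8 kcal/mol lie eight of ten: this step lies inside that span. The rule to carry over to a next step of this class computed alike: barrier at B3LYP-D3(BJ)/def2-SVP plus the class's median gives the barrier at ωB97M-V/def2-TZVP, within 1.0 kcal/mol for eight of ten or more of the steps counted. This step's own barriers, 24.9 kcal/mol at B3LYP-D3(BJ)/def2-SVP and 29.9 kcal/mol at ωB97M-V/def2-TZVP, differ by 5.0 kcal/mol; the class's median added gives a sum of 30.0 kcal/mol, 0.1 kcal/mol away: within the allowance. This step belongs to the 201 steps counted.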